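I read the drawing first. The first member is `C[Si](C)(C)/[CH:8]=[CH:9]/[CH2:5][B:7](Cl)Cl>>C[Si](C)(C)[C@H:8]([CH:9]=[CH2:5])[B:7](Cl)Cl`. The second member is `Cl[B:7](Cl)[CH2:5]/[CH:9]=[CH:8]/c1ccco1>>Cl[B:7](Cl)[C@@H:8](c1ccco1)[CH:9]=[CH2:5]`. In both, a dichloroboryl group sits on C5, a methylene end. C9 stands in the middle, double-bonded to C8. C8 carries the varied group and one hydrogen. I commit to one event: boron moves from C5 to C8. B7-C8 forms. B7-C5 breaks. C5-C9 rises to a double bond, and C9-C8 drops to a single bond.

One thing differs. The group on C8 is trimethylsilyl in one member and 2-furyl in the other. That group stands directly on an atom that receives boron. This is the one change I have to follow.

Before any number, I take up a blind forecast. The forecaster pictured the furan ring in conjugation with the double bond of the reactant. It expected the product to lose that conjugation because C8 becomes saturated. The 2-furyl shift should then run uphill, and the transition state should inherit part of that cost. The forecaster argued that the trimethylsilyl member would face no such penalty. Silicon should also stabilize negative charge developing on C8. The forecaster concluded that the trimethylsilyl member would have the lower barrier. It reasoned that the gap would come mostly from the lost conjugation.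

Energies now. The level is ωB97M-V/def2-TZVP//B3LYP-D3(BJ)/def2-SVP in the gas phase and the energies are given in electronic energy, unless something else is named; a barrier is counted from the reactant at its lowest located minimum. The blind forecast that the trimethylsilyl member would have the lower barrier holds: the barrier in electronic energy above the reactant at its lowest located minimum at ωB97M-V/def2-TZVP//B3LYP-D3(BJ)/def2-SVP in the gas phase for the trimethylsilyl member, 19.0 kcal/mol, is lower than that for the 2-furyl member, 23.8 kcal/mol. Then the size of the gap. The blind forecast of 3.0 kcal/mol for the gap by which the trimethylsilyl member would lie below the other, both barriers taken in electronic energy above the reactant at its lowest located minimum at ωB97M-V/def2-TZVP//B3LYP-D3(BJ)/def2-SVP in the gas phase, came out 1.8 kcal/mol too small, which counts as a hit. I write the step between the two members down plainly. In the calculation, the barrier in electronic energy above the reactant at its lowest located minimum at ωB97M-V/def2-TZVP//B3LYP-D3(BJ)/def2-SVP in the gas phase of the 2-furyl member lies 4.8 kcal/mol above that of the trimethylsilyl member.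

Now I go to the two transition states. Bond orders are Wiberg bond orders in the IAO basis, at B3LYP-D3(BJ)/def2-SVP. The varied group sits on C8. I begin with B7-C8, the bond that forms at that atom. B7-C8 at the transition state of the trimethylsilyl member, 1.77 Å, and that bond at the transition state of the 2-furyl member, 1.75 Å, are about the same. In bond order, the share of its change in bond order that B7-C8 has made at the transition state of the 2-furyl member, 67%, is larger than that at the transition state of the trimethylsilyl member, 58%.

Next I turn to the breaking bond, B7-C5. The share of its change in bond order that B7-C5 has made at the transition state of the 2-furyl member, 51%, is larger than that at the transition state of the trimethylsilyl member, 43%. Then I compare the two bonds inside each member. At the transition state of the trimethylsilyl member, B7-C5 is less advanced than B7-C8. At the transition state of the 2-furyl member, B7-C5 is less advanced than B7-C8. Now the place of each saddle point on the path. The transition state is central in both members.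

I still need the end of the step. The reaction energy in electronic energy between the separate, relaxed molecules of the two sides at ωB97M-V/def2-TZVP//B3LYP-D3(BJ)/def2-SVP in the gas phase for the 2-furyl member, 6.5 kcal/mol, is higher than that for the trimethylsilyl member, -4.9 kcal/mol.

One length remains, and I take it now. B7-C5 at the transition state of the trimethylsilyl member, 1.84 Å, is shorter than that bond at the transition state of the 2-furyl member, 1.92 Å. Does the B7-C5 distance at the transition state go along with the barrier here?

In this pair the lower barrier in electronic energy above the reactant at its lowest located minimum at ωB97M-V/def2-TZVP//B3LYP-D3(BJ)/def2-SVP in the gas phase goes with the shorter B7-C5 distance at the transition state.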